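How high is the barrier when one aromatic ring turns against another on a single bond? The answer starts from the drawing, where the axis, the atoms flanking it and the groups on those atoms can all be read. The step, each time, is a turn about the bond between two aromatic rings, through the flat form. Each axis here runs from a ring nitrogen of an azole to a ring carbon of a second aromatic ring, and the flanking atoms of the two rings meet in pairs as the turn proceeds. OrbMol v2 (a neural network potential) provided both geometries and energies.

`c1c(cccc1)Cc1[c:3]([n:4](-[c:6]2[c:2](ccc[n:5]2)C)[n:7]c1OCC)[CH3:1]`, compound P, is a pyrazole with a pyridine ring on N4. Away from the axis, the pyrazole holds an ethoxy group on the carbon bonded to N7 and a benzyl group on the carbon bonded to C3. Around N4-C6 of compound P, N7 is bare, C3 bears a methyl group, N5 is bare and C2 bears a methyl group. In the flat form of compound P C3 lines up with N5, and N7 with C2. At the top of the barrier the twist of one ring against the other of compound P comes to 1°; it is about 40° in the starting form and about 40° in the final form. On the edge where C3 of compound P faces N5, the closest contact at the top of the barrier is H1···N5 at 2.60 Å.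

`c1([c:8]([n:11]([n:10]c1)-[c:13]1[c:12](ccc[c:14]1[CH3:9])C)C([F:15])(F)F)C(=O)NS(=O)(c1ccccc1)=O`, compound Q, is a pyrazole with a benzene ring on N11. The carbon bonded to C8 holds a carboxamide whose nitrogen bears a phenylsulfonyl group, and the carbon bonded to N10 holds hydrogen. Next to the axis of compound Q, C8 bears a trifluoromethyl group, N10 is bare, C12 bears a methyl group and C14 bears a methyl group. Going through the plane brings C8 of compound Q past C14 and N10 past C12. The twist about N11-C13 of compound Q goes from about 85° in the starting form to 17° at the top of the barrier and to about 85° in the final form. Where C8 of compound Q passes C14, the nearest approach is F15···H9 at 2.09 Å.

`C(CCC)N(c1nc([n:16][c:21]2c1n[n:20][n:19]2-[c:23]1[c:22]([CH3:17])nc(c[c:18]1C)C)C)CC`, compound R, is a triazole sharing a bond with a pyrimidine ring, with a pyridine ring on N19. The pyrimidine ring holds a methyl group and a butyl(ethyl)amino group. Around N19-C23 of compound R, C21 belongs to a fused ring, N20 is bare, C18 bears a methyl group and C22 bears a methyl group. The pyridine ring also holds a methyl group on the other carbon bonded to its ring nitrogen. At the top of the barrier C21 of compound R faces C22 and N20 faces C18. The twist of one ring against the other of compound R goes from about 70° in the starting form to 5° at the top of the barrier and to about 70° in the final form. Where C21 of compound R passes C22, N16···H17 closes to 2.39 Å at the top of the barrier. These molecules differ in more than the groups beside the axis.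

How do the barriers rank? Values are gas-phase electronic energy, measured from the first minimum. The calculation gives a climb of 2.3 kcal/mol to the saddle point for compound P and a climb of 20.0 kcal/mol to the saddle point for compound R. It also gives a climb of 36.9 kcal/mol to the saddle point for compound Q. One starting conformer of each molecule was followed. The end minus the start of compound P is 0.2 kcal/mol, too little to call one the lower. One way over the top was found per molecule, and others may exist. The end minus the start of compound Q comes to 0.0 kcal/mol, and the two count as level. The potential mimics ωB97M-V in def2-TZVPD. The end of compound R lies at 0.1 kcal/mol against the start, which counts as level. From the lowest barrier to the highest the order is compound P, compound R, compound Q.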